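`[CH2:8]=[N+:4]=[N-:9].COC(=O)c1ccc([C:3]#[CH:1])cc1>>COC(=O)c1ccc([C:3]2=[CH:1][N:9]=[N:4][CH2:8]2)cc1`

`[CH2:8]=[N+:4]=[N-:9].c1coc([C:3]#[CH:1])n1>>c1coc([C:3]2=[CH:1][N:9]=[N:4][CH2:8]2)n1`

Taken from left to right as drawn, the one reaction is a 1,3-dipolar cycloaddition of a diazo compound to an alkyne and so is the other.

The 4-(methoxycarbonyl)phenyl member and the oxazol-2-yl member share one diazo compound on the left-hand side, with C8 as its methylene end, N4 at its centre bearing the formal positive charge and N9 at its terminus bearing the formal negative charge. Each left-hand side also holds a terminal alkyne, in which C1 carries a hydrogen and is triple-bonded to C3. Each right-hand side holds a single molecule built on a five-membered ring of C3, C1, N9, N4 and C8, and it carries no formal charges.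

The right-hand side has two bonds that the left-hand side lacks: C8-C3 forms, and N9-C1 forms. No link between two atoms is gone. C8-N4 drops to a single bond, and C3-C1, triple on the left-hand side, is double on the right-hand side.

The one group that is changed is the substituent on C3. In the 4-(methoxycarbonyl)phenyl member it is a six-membered benzene ring joined to C3 through one ring carbon, with the ester group on the ring carbon opposite, further off from C3. In the oxazol-2-yl member it is a five-membered ring joined to C3 through the ring carbon that stands between the ring oxygen and the ring nitrogen. On each side of both reactions this group is bonded directly to C3, an atom whose bonds change; on the right-hand side that places it next to C1 and C8.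

Lower means more negative or less positive, and a lower member is named only where the two differ by more than 1.0 kcal/mol; the same structures, optimised at B3LYP-D3(BJ)/def2-SVP, are used for both kinds of energy, and the harmonic frequencies come from that level; one definition serves both members: right-hand side less left-hand side, taken between the separate, relaxed molecules of the two sides; neither the level nor the medium changes: each number is a reaction energy at B3LYP-D3(BJ)/def2-SVP in the gas phase; the conditions behind a free energy are an ideal gas at 1 atm for each molecule, and 298.15 K; where two molecules become one, the free motion of two is traded for vibration in one, and the entropy so lost puts the reaction energy in free energy above the electronic one. In electronic energy the reaction energy of the 4-(methoxycarbonyl)phenyl member is -55.0 kcal/mol and that of the oxazol-2-yl member -60.2 kcal/mol; the two differ by 5.2 kcal/mol, with the oxazol-2-yl member the lower. The 4-(methoxycarbonyl)phenyl member has a reaction energy of -37.5 kcal/mol in free energy, the oxazol-2-yl member one of -42.5 kcal/mol; the difference comes to 5.0 kcal/mol, and the lower value belongs to the oxazol-2-yl member. On paper, the oxazol-2-yl member's reaction forwards and the 4-(methoxycarbonyl)phenyl member's backwards add up to an exchange, whose energy is the oxazol-2-yl member's reaction energy less the 4-(methoxycarbonyl)phenyl member's. The step from electronic energy to free energy changes the reaction energy of the 4-(methoxycarbonyl)phenyl member by +17.5 kcal/mol and that of the oxazol-2-yl member by +17.7 kcal/mol; with its sign, the difference is -5.2 kcal/mol before and -5.0 kcal/mol after the change, 0.2 kcal/mol apart. The count for this class covers 329 pairs built from 315 reactions: the median shift of a reaction energy is 17.5 kcal/mol in size, the median change of a difference 0.5 kcal/mol; eight in ten differences change by 1.3 kcal/mol or less; a lower member can be named in electronic energy in 261 pairs: in free energy the same member is lower in 231, the other in none, and the call is too close in 30; that count includes this pair. Given a further pair from this class, take the difference as it stands in electronic energy and use that value in free energy: eight pairs out of ten stay within 1.3 kcal/mol; of the 261 ranked pairs the ranking survives in 231; single reaction energies are shifted at least twice as much, 17.5 kcal/mol against 0.5 kcal/mol in the median; the counts compare one setting with the other and give no verdict on the harmonic treatment. In this pair the difference changes by 0.2 kcal/mol, within the rule's 1.3 kcal/mol; the ranking is the same both times: the oxazol-2-yl member lies lower in electronic energy and in free energy.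

How often such an estimate holds was counted on some computed cases of the class; for further cases it may hold less often.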